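Take only what the drawing shows, and look at what sits on the reacting atoms: `CC[N-:1]/[N+:9](C)=[N:8]/C.N#C[C:5](C#N)=[CH2:4]>>CC[N:1]1[N:9](C)[N:8](C)[C:5](C#N)(C#N)[CH2:4]1`. N1 carries an ethyl group and a formal negative charge. Its neighbour N9 carries a methyl group and a formal positive charge, and N8, double-bonded to N9, carries a second methyl group. C5 bears two cyano groups, while C4 is a plain methylene end. The step drawn here, read from left to right, is a 1,3-dipolar cycloaddition of an azimine to an alkene. Partner A is `CC[N-:1]/[N+:9](C)=[N:8]/C`, which bears N1, N8 and N9, and partner B is `[CH2:4]=[C:5](C#N)C#N`, which bears C4 and C5.

What has to change? N1-C4 and N8-C5 form and close a five-membered ring, while C5-C4 and N8-N9 each drop to a single bond.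

What can be argued from these structures alone? From the structures one would expect N1, with its negative charge, to attack C4, because charge arriving at C5 could spread onto the two cyano groups. The forecaster reasoned that N1-C4 should lead. N8 should bond to C5 late, after charge had passed to partner B. At the transition state N1-C4 should be partly formed, and N8-C5 should still be long and barely started. The forecaster judged that the electronic barrier should be small, and it expected the free-energy barrier to come chiefly from bringing two molecules together.

None of that counts until it is tested, and geometry is the first test. The optimised structure has N8-C5 at 2.58 Å and N1-C4 at 1.95 Å at the transition state. For the bond to C5, the forecast of 2.65 Å for N8-C5 came out 0.07 Å too long, which counts as a hit. The forecast of 2.00 Å for N1-C4 came out 0.05 Å too long, which counts as a hit.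

Distance is one measure, and a second one needs a definition: charges are IAO charges and bond orders are Wiberg bond orders in the IAO basis, at B3LYP-D3(BJ)/def2-SVP. How far has each forming bond come? N1-C4 has covered 39% of the way to its product bond order at the transition state, and N8-C5 has covered 8% of the way to its product bond order. Which bond moves first along the path? Along the path N1-C4 changes before N8-C5. The blind forecast that N1-C4 would be further along than N8-C5 at the transition state holds: N1-C4 is further along than N8-C5 at the transition state. Where does the saddle point stand between the two ends? The saddle point is early. Is there a resting point on the way? The path runs in two stages through a single transition state, with no minimum between them. What motion crosses the saddle? The mode has a single imaginary frequency of 320i cm-1, and N1-C4 makes up 95% of the stretching of the two forming bonds in the imaginary mode.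

Which partner gives up charge? Partner A has given up 0.30 e of charge at the transition state, and partner B has taken up 0.30 e of charge at the transition state.

Energy remains, and its convention comes first: what follows is free energy (harmonic, 1 atm) at B3LYP-D3(BJ)/def2-TZVP on geometries from B3LYP-D3(BJ)/def2-SVP in the gas phase, with each barrier counted from the separated molecules, wherever nothing else is named. What does it cost to bend each partner into shape? The electronic distortion energy of partner A at B3LYP-D3(BJ)/def2-SVP in the gas phase, 18.5 kcal/mol, is larger than that of partner B, 8.0 kcal/mol. Against that cost stands an electronic interaction energy of -26.0 kcal/mol between the two distorted partners at the transition state at B3LYP-D3(BJ)/def2-SVP in the gas phase.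

How high is the barrier, and does the height rest on one method? Keeping the structures of the saddle point and of the minima on both sides as B3LYP-D3(BJ)/def2-SVP gave them, the barrier in free energy (harmonic, 1 atm) above the separated molecules in the gas phase is 14.1 kcal/mol at B3LYP-D3(BJ)/def2-SVP, 18.0 kcal/mol at M06-2X/def2-TZVP, 18.9 kcal/mol at ωB97M-V/def2-TZVP, 15.8 kcal/mol at ωB97X-D/def2-SVP and 17.9 kcal/mol at B3LYP-D3(BJ)/def2-TZVP. The blind forecast of 15.0 kcal/mol for the barrier in free energy (harmonic, 1 atm) above the separated molecules at B3LYP-D3(BJ)/def2-TZVP//B3LYP-D3(BJ)/def2-SVP in the gas phase came out 2.9 kcal/mol too low.

Where does the step end? It closes with a reaction energy of -3.3 kcal/mol at B3LYP-D3(BJ)/def2-TZVP//B3LYP-D3(BJ)/def2-SVP in the gas phase, in free energy (harmonic, 1 atm), between the separate, relaxed molecules of the two sides. For steps of this kind the more reliable ωB97M-V/def2-TZVP puts the reaction energy about 12 kcal/mol lower than B3LYP-D3(BJ)/def2-TZVP does, which would make it about -15 kcal/mol in free energy for this step.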